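The bonds to make and break can be read off this reaction: `C[B:1](C)[CH2:9]/[CH:3]=[CH:4]/C(F)(F)F>>C[B:1](C)[C@H:4](C(F)(F)F)[CH:3]=[CH2:9]`. B1-C4 forms and B1-C9 breaks. The step drawn here, read from left to right, is a 1,3-borotropic shift of an allylboron compound. What do you have on the left? The reactant `C[B:1](C)[CH2:9]/[CH:3]=[CH:4]/C(F)(F)F` is an open chain with a boron atom, B1, at one end. B1 bears two methyl groups and one methylene carbon, C9. From C9 the chain runs on to C3, and C3 is joined to C4 by a double bond, drawn trans. C3 carries one hydrogen. C4 carries one hydrogen and the trifluoromethyl group, and that group closes the chain.

Now look at the right-hand side, `[CH2:9]=[CH:3][C@H:4]([B:1](C)C)C(F)(F)F`. Boron again has three carbons on it, and two of them are the same two methyl groups. The third is now C4. So C4 bears boron, the trifluoromethyl group, one hydrogen and C3. Those are four different groups, and the product is drawn with one definite configuration at C4. C3 carries its one hydrogen and is joined by a double bond to C9, which has become a terminal methylene group with its two hydrogens.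

Which bonds change, then? Take them one at a time. B1-C4 is the new bond. B1-C9 breaks. C9-C3 rises to a double bond. C3-C4 drops to a single bond. That gives you one bond formed, one bond broken and two that change their order. Has anything entered or left the molecule? Nothing has: reactant and product are isomers, and every hydrogen stays on the carbon that held it.

What stands at the reacting atoms? Boron takes its two methyl groups along unchanged. At one end of the three-carbon unit you have C9, a methylene carbon with two hydrogens. In the middle you have C3, with one hydrogen. At the other end you have C4, the one carbon of the three with a substituent, the trifluoromethyl group. That group stays on C4 from left to right, and boron arrives at that very carbon.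

At B3LYP-D3(BJ)/def2-SVP in the gas phase: electronic energies, counted from the minimum at the reactant end of the path; a bond's progress is the share made of its change in Wiberg bond order between the path's two ends. This step's barrier is 13.9 kcal/mol and its reaction energy -1.3 kcal/mol. At the saddle point B1-C4 measures 1.89 Å (bond order 0.51) and B1-C9 measures 1.79 Å (bond order 0.62). At the saddle point the two forming and breaking bonds have come 46% of their way on the mean; its class, 52 steps computed alike, has a median of 54%, with eight of ten from 51% to 58%: this step lies under the lower end of that span. Cut in two at their median reaction energy, +5.4 kcal/mol, these steps stand so: the less uphill half has its saddle points at a median of 53%, the other half at 54%: within a point of each other: in this class the two halves do not part; this step is of the less uphill half. Three classes, computed alike and ordered by their median reaction energies, each with that median and, behind it, the median of how far the bonds have come at its saddle points: 524 steps of the kind a 1,3-dipolar cycloaddition of a sulfine (a thiocarbonyl oxide) to an alkyne: -57.1 kcal/mol, 30%; 153 steps of the kind a hetero-Diels-Alder reaction of a heterodiene with an alkene: -28.7 kcal/mol, 36%; this step's own class, 52 steps: +5.4 kcal/mol, 54%. A next step of this step's class has 4 points to allow for around the class's median: eight of ten or more of its steps keep within that. At the more reliable ωB97M-V/def2-TZVP the median reaction energy for the 1,3-dipolar cycloaddition of a sulfine to an alkyne would be about -49 kcal/mol in place of -57.1 kcal/mol.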